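A: The forecaster could see the structures and the bonds that change. It could see no number of the calculation.

B: Then start from the drawing.

A: The step is `O=C(C(F)(F)F)/[C:11]([CH:7]=[CH2:4])=[CH:3]/[CH:8]=[CH:10]\[CH3:2]>>O=C(C(F)(F)F)[C:11](=[CH:7]/[CH3:4])/[CH:3]=[CH:8]\[CH:10]=[CH2:2]`. The step drawn here, read from left to right, is a [1,7]-sigmatropic hydrogen shift.

B: Which atoms take part?

A: H2 sits on the methyl carbon C2 in the reactant. The drawing moves it to C4, the methylene end of the vinyl group, so H2-C4 forms and H2-C2 breaks. Between those two ends runs the chain C2, C10, C8, C3, C11, C7, C4, and the trifluoroacetyl group stands on C11. C2-C10, C8-C3 and C11-C7 each rise to a double bond, while C10-C8, C3-C11 and C7-C4 each drop to a single bond.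

B: What did that suggest about the saddle point?

A: The forecaster reasoned that C2 and C4 were both simple carbons and that the two halves of the chain were similar. It expected H2 to sit roughly midway between them, in a central transition state. Both partial bonds should be clearly stretched, with H2-C2 marginally the longer.

B: And the height of the barrier?

A: The forecaster pictured the chain coiling into a helix. The main cost should come from that coiling and from the partly broken and partly formed carbon-hydrogen bonds. The trifluoroacetyl group was expected to leave the character of the step unchanged. It reasoned from those costs to a figure for the barrier.

B: Now the calculation. Is there one clear saddle point?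

A: The optimised structure has a single imaginary frequency of 1480i cm-1.

B: What are the reference lengths for the two bonds to H2?

A: The ends of the path have H2-C2 measuring 1.11 Å at the reactant end of the path and H2-C4 measuring 1.11 Å at the product end of the path.

B: And the forming bond at the saddle point?

A: Here the calculation has H2-C4 measuring 1.38 Å at the transition state. The forecast of 1.40 Å for H2-C4 was 0.02 Å too long, which counts as a hit.

B: The breaking bond?

A: Across H2 the structure has H2-C2 measuring 1.37 Å. The forecast of 1.42 Å for H2-C2 was 0.05 Å too long, which counts as a hit.

B: Side by side?

A: H2-C4 at the transition state, 1.38 Å, and H2-C2, 1.37 Å, are about the same.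

B: Lengths are one measure. How far has each bond come in electronic terms?

A: For that, charges are IAO charges and bond orders are Wiberg bond orders in the IAO basis, at B3LYP-D3(BJ)/def2-SVP. The two bonds to H2 carry an H2-C4 bond order of 0.44 at the transition state and an H2-C2 bond order of 0.45. H2-C4 has made 48% of its change in bond order, and H2-C2 has made 52% of its change in bond order. On average the two forming and breaking bonds stand at 50% of their change in bond order. The blind forecast that the transition state would be central holds: the saddle point is central.

B: What about the carbon chain at that point?

A: The three bonds drawn single in the reactant show a C2-C10 bond order of 1.38 at the transition state, a C8-C3 bond order of 1.46 and a C11-C7 bond order of 1.38. The three drawn double there show a C10-C8 bond order of 1.42, a C3-C11 bond order of 1.33 and a C7-C4 bond order of 1.39. Along the path the bonds change in one stage.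

B: That leaves the energies. How high is the pass?

A: Throughout, barriers are counted from the reactant at its lowest located minimum; unless something else is named they are given in electronic energy, in the gas phase, at ωB97M-V/def2-TZVP//B3LYP-D3(BJ)/def2-SVP. For the whole step the calculation gives a reaction energy of -2.6 kcal/mol in electronic energy between the separate, relaxed molecules of the two sides at ωB97M-V/def2-TZVP//B3LYP-D3(BJ)/def2-SVP in the gas phase. The saddle point itself comes with a 24.7 kcal/mol barrier in electronic energy above the reactant at its lowest located minimum at ωB97M-V/def2-TZVP//B3LYP-D3(BJ)/def2-SVP in the gas phase. The blind forecast of 24.0 kcal/mol for the barrier in electronic energy above the reactant at its lowest located minimum at ωB97M-V/def2-TZVP//B3LYP-D3(BJ)/def2-SVP in the gas phase was 0.7 kcal/mol too low, which counts as a hit.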